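A: We stand at the reactant end of the path, where every bond is as drawn in the anion `CC(C)O[CH2:2][C:8](=[O:7])[N-:1][Cl:5]`. N1 carries the formal negative charge and is bonded to Cl5 and to the carbonyl carbon C8. C8 also holds O7 and the methylene carbon C2, and C2 holds the oxygen of the ether.

B: And the whole step?

A: As drawn, it reads `CC(C)O[CH2:2][C:8](=[O:7])[N-:1][Cl:5]>>CC(C)O[CH2:2][N:1]=[C:8]=[O:7].[Cl-:5]`.

B: What class does it come under?

A: The step drawn here, read from left to right, is a Hofmann rearrangement of an N-haloamide anion to an isocyanate and a halide ion.

B: Which bonds does the drawing ask to change?

A: Compare the two sides. C2-N1 forms, while C2-C8 and N1-Cl5 break, and Cl5 ends up as the free anion `[Cl-]`. That makes two bonds lost and one new bond.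

B: And C8 stays bonded to N1 and to O7 on both sides?

A: Yes. C8-N1 rises to a double bond in `CC(C)O[CH2:2][N:1]=[C:8]=[O:7]`, where C8 stands between N1 and O7.

B: What is left on C2?

A: The ether oxygen stays on C2 in both structures, and the isopropyl group stays on that oxygen. The partner on the other side of C2 changes from C8 to N1.

B: Fix the terms, then we follow the atoms.

A: The level is B3LYP-D3(BJ)/ma-def2-SVP (with p functions on hydrogen) in a conductor-like polarizable continuum model of water and the energies are given in electronic energy, unless something else is named; a barrier is counted from the minimum at the reactant end of the path; the geometries were optimised in that medium too. Charges are IAO charges and bond orders are Wiberg bond orders in the IAO basis.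

B: Good. Start with N1-Cl5 on the climb, and read C2-C8 and C2-N1 beside it.

A: At 26% of the stretch of the path in which the bonds change the electronic energy at B3LYP-D3(BJ)/ma-def2-SVP (with p functions on hydrogen) in a conductor-like polarizable continuum model of water is 11.0 kcal/mol above the minimum at the reactant end of the path, with C2-N1 at 2.23 Å (bond order 0.13), C2-C8 at 1.67 Å (0.70), N1-Cl5 at 2.30 Å (0.50).

B: Where does the transition state lie?

A: 33% of the stretch of the path in which the bonds change lies before the transition state.

B: How high is it?

A: The calculation gives an 11.8 kcal/mol barrier in electronic energy above the minimum at the reactant end of the path at B3LYP-D3(BJ)/ma-def2-SVP (with p functions on hydrogen) in a conductor-like polarizable continuum model of water. Beside it stands a 20.1 kcal/mol barrier in electronic energy above the minimum at the reactant end of the path at ωB97M-V/def2-TZVP//B3LYP-D3(BJ)/ma-def2-SVP (with p functions on hydrogen) in a conductor-like polarizable continuum model of water.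

B: Is the transition state early or late?

A: Early or late is judged here by the bond orders: on average the three forming and breaking bonds have come 38% of their way at the transition state (early under 40%, late over 60%), which makes it early; the place on the way, in per cent of the stretch, is a second measure.

B: How does N1-Cl5 stand there against C2-N1 and C2-C8?

A: At the transition state, C2-N1 is less advanced than N1-Cl5, and at the transition state, C2-C8 is less advanced than N1-Cl5.

B: Do the bonds change together or one after the other?

A: Along the path N1-Cl5 changes before C2-N1, and along the path C2-C8 changes before C2-N1. Along the path the bonds change in one stage.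

B: Now go past the transition state and look at C2-N1 and N1-Cl5 once more.

A: At 75% of the stretch of the path in which the bonds change the electronic energy at B3LYP-D3(BJ)/ma-def2-SVP (with p functions on hydrogen) in a conductor-like polarizable continuum model of water is 14.8 kcal/mol below the minimum at the reactant end of the path, with C2-N1 at 1.82 Å (bond order 0.61), C2-C8 at 2.11 Å (0.12), N1-Cl5 at 2.88 Å (0.01). At 75% of that stretch the path is not yet at its end: the energy there lies 32.2 kcal/mol above the minimum at the product end of the path. The step has a reaction energy in electronic energy between the minima at the two ends of the path at B3LYP-D3(BJ)/ma-def2-SVP (with p functions on hydrogen) in a conductor-like polarizable continuum model of water that comes to -47.0 kcal/mol.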